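On the left of `[H]/N=[CH:5]\[C:8](=C)[C:6]#[CH:3]>>[H]/N=[CH:5]\[CH:3]=[C:6]=[C:8]=C`, C8 carries a methylene end and the imine carbon C5, and it is joined to the alkyne carbon C6. C3 is the terminal alkyne carbon, and the imine nitrogen carries a hydrogen. Reading across the arrow, C5-C3 forms and C8-C5 breaks, so the imine carbon moves from C8 over to C3. As drawn, C8-C6 rises to a double bond, and C6-C3 goes from triple to double, which leaves a chain of cumulated double bonds in place of the enyne.

From the structures one would expect a shift of C5 across the three-carbon unit through one bridged transition state. The forecaster reasoned that the migrating carbon must be partly bonded to both ends at once and that the enyne must twist toward a cumulene during the shift. The forecaster judged such a carbon shift costly, and it thought the imine would help only a little. The forecaster assumed a product uphill of the enyne and expected a central transition state with two partial bonds of like length. With the group bridged, breaking and forming should advance in concert, in a single stage with no hidden intermediate.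

Now for the calculation. Unless something else is named, an energy here is an electronic energy at B3LYP-D3(BJ)/def2-SVP in the gas phase, and a barrier is counted from the minimum at the reactant end of the path, and the charges are IAO charges and the bond orders are of Wiberg's kind, in the IAO basis. The place to watch is C5 and its two neighbours on the path, C8 and C3. At 2% of the stretch of the path in which the bonds change the electronic energy at B3LYP-D3(BJ)/def2-SVP in the gas phase is 26.7 kcal/mol above the minimum at the reactant end of the path, with C5-C3 at 2.67 Å (bond order 0.04), C8-C5 at 1.55 Å (0.94).

At the transition state C5, C3, C6 and C8 form a ring of four atoms. Where on the path does it lie? The transition state comes at 47% of the stretch of the path in which the bonds change. Back at C5, at 47% of the stretch of the path in which the bonds change the electronic energy at B3LYP-D3(BJ)/def2-SVP in the gas phase is 88.5 kcal/mol above the minimum at the reactant end of the path, with C5-C3 at 2.08 Å (bond order 0.35), C8-C5 at 2.11 Å (0.32). On its position, the blind forecast that the transition state would be central holds: the two forming and breaking bonds have made 51% of their change in bond order at the transition state, on average: by that measure (under 40% early, over 60% late) it is central; where it lies on the way, in per cent of the stretch, is another measure.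

Do the two bonds at C5 change together or one after the other? The blind forecast that the two bonds would change together along the path has the numbers leaning against it: they put the breaking of C8-C5 ahead of the forming of C5-C3, though not by enough on every measure for a firm call. Counted bond by bond, C8-C5 reaches half of its change at 39% of the stretch of the path in which the bonds change, and C5-C3 reaches half of its change at 55% of that stretch. The blind forecast that the path would run in one stage holds: the path has a single stage.

How high is the climb for a chemist who wants to run this? The calculation gives a barrier in electronic energy above the minimum at the reactant end of the path at ωB97M-V/def2-TZVP//B3LYP-D3(BJ)/def2-SVP in the gas phase that comes to 93.6 kcal/mol. Next to it stands a barrier in electronic energy above the minimum at the reactant end of the path at B3LYP-D3(BJ)/def2-SVP in the gas phase that comes to 88.5 kcal/mol. The blind forecast of 58.0 kcal/mol for the barrier in electronic energy above the minimum at the reactant end of the path at B3LYP-D3(BJ)/def2-SVP in the gas phase was 30.5 kcal/mol too low.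

At 47% of the stretch of the path in which the bonds change the path is not yet at its end: the energy there lies 85.1 kcal/mol above the minimum at the product end of the path. The step as a whole has a 3.4 kcal/mol reaction energy in electronic energy between the minima at the two ends of the path at B3LYP-D3(BJ)/def2-SVP in the gas phase.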